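`CC[C:9]1([OH:5])[NH:4][C:7]1(C)N`

Notes to self on the hydroxyl shift in the aminoaziridine. The atoms that matter make a ring of four at the transition state: C7, N4, C9 and O5. In the reactant `CC[C:9]1([OH:5])[NH:4][C:7]1(C)N` three of them, C9, N4 and C7, already sit in a three-membered ring, and O5 hangs on C9 as a hydroxyl group. C9 also carries the ethyl group; C7 carries a methyl and an amino group. In the product `[H]/[N:4]=[C:9](/CC)[C:7](C)(N)[OH:5]` the small ring is gone, O5 sits on C7, and N4 keeps its hydrogen and is doubly bonded to C9.

Bookkeeping from the drawings. C7-N4 breaks, which opens the ring. C9-O5 breaks, which frees the hydroxyl group from its old carbon. C7-O5 forms, which puts it on the neighbouring carbon. C9-N4 rises to a double bond. No hydrogen moves; the hydroxyl group travels as a unit from one carbon to the next.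

Questions I want answered while walking the path. Does the ring open while the hydroxyl group travels, or do these events come in sequence? Where on the path does the transition state lie? How high is the barrier?

Conventions, so that I can read this again in a year: bond orders are Wiberg bond orders in the IAO basis, and energies are given in electronic energy at B3LYP-D3(BJ)/def2-SVP in the gas phase, unless something else is named, and a barrier is counted from the minimum at the reactant end of the path.

Start at the reactant end and look at three things: the ring bond from C7 to N4, the old bond of O5 to C9, and the gap between O5 and C7. The calculation gives that at 1% of the stretch of the path in which the bonds change the electronic energy at B3LYP-D3(BJ)/def2-SVP in the gas phase is 12.5 kcal/mol above the minimum at the reactant end of the path, with C7-O5 at 2.43 Å (bond order 0.03), C7-N4 at 1.67 Å (0.79), C9-O5 at 1.40 Å (0.97).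

Now the sequence question, with the ring bond set against the bond that holds the hydroxyl group on C9. The calculation finds that along the path C9-O5 lags behind C7-N4. The same ring bond can be set against the new bond to oxygen, and there along the path C7-N4 changes before C7-O5.

Next, the location of the top. By the calculation, the transition state lies at 56% of the stretch of the path in which the bonds change. What do the three distances look like there, with O5 between its two carbons? The calculation gives that at 56% of the stretch of the path in which the bonds change the electronic energy at B3LYP-D3(BJ)/def2-SVP in the gas phase is 39.8 kcal/mol above the minimum at the reactant end of the path, with C7-O5 at 2.19 Å (bond order 0.18), C7-N4 at 2.39 Å (0.16), C9-O5 at 1.70 Å (0.52).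

The height of that top is the path's own barrier, which the calculation puts as a barrier of 39.8 kcal/mol in electronic energy above the minimum at the reactant end of the path at B3LYP-D3(BJ)/def2-SVP in the gas phase. A single-point check on the same geometries gives a barrier of 41.3 kcal/mol in electronic energy above the minimum at the reactant end of the path at ωB97M-V/def2-TZVP//B3LYP-D3(BJ)/def2-SVP in the gas phase.

Finally the product end. Things to check: whether O5 has settled on C7, how wide the gap from C7 to N4 has become, and what remains between C9 and O5. The calculation gives that at 99% of the stretch of the path in which the bonds change the electronic energy at B3LYP-D3(BJ)/def2-SVP in the gas phase is 0.5 kcal/mol above the minimum at the reactant end of the path, with C7-O5 at 1.57 Å (bond order 0.80), C7-N4 at 2.48 Å (0.04), C9-O5 at 2.16 Å (0.06).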